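Note to self, straight from the drawing. On the nitrone `C/[CH:6]=[N+:2](/C)[O-:8]`, the carbon C6 bears one hydrogen and a methyl group, and its neighbour N2 bears a methyl group and the oxygen O8, with a formal plus charge on N2 and a formal minus charge on O8. On the imine `CS(=O)(=O)/[N:5]=[CH:3]/C`, the carbon C3 bears one hydrogen and a methyl group, and the nitrogen N5 bears a methylsulfonyl group. The product side is the single molecule `CS(=O)(=O)[N:5]1[C@H:6](C)[N:2](C)[O:8][C@@H:3]1C`. As drawn, from left to right, this step is a 1,3-dipolar cycloaddition of a nitrone to an imine.

Two new bonds stand on the product side: C6-N5 forms, joining the nitrone carbon to the imine nitrogen, and O8-C3 forms, joining the nitrone oxygen to the imine carbon. No bond is gone outright. C6-N2 drops to a single bond, and N5-C3 drops to a single bond. The product has a five-membered ring of two carbons, two nitrogens and one oxygen. In that ring C6 stands between N2 and N5, and C3 stands between N5 and O8. The formal charges on N2 and O8 are gone in the product. N5 now has three single bonds, to sulfur, C6 and C3. The product drawing gives C6 and C3 a defined configuration each.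

Electronic energies in the gas phase are used throughout; by reaction energy is meant the difference between the separate, relaxed molecules of the two sides; one set of geometries, optimised at B3LYP-D3(BJ)/def2-SVP, serves both levels. This step's reaction energy reads -28.2 kcal/mol at B3LYP-D3(BJ)/def2-SVP and -17.6 kcal/mol at B3LYP-D3(BJ)/def2-TZVP: the reaction energy shifts by +10.6 kcal/mol. Among the 73 steps counted for this class, the shift has its median at +7.7 kcal/mol; +6.9 kcal/mol to +9.6 kcal/mol holds eight of ten; this step, one of those counted, lies over that span. As to a further step of the class, add 7.7 kcal/mol to the value at B3LYP-D3(BJ)/def2-SVP, and the result estimates its reaction energy at B3LYP-D3(BJ)/def2-TZVP; the margin is 1.9 kcal/mol, that span's farthest reach from its median; the margin is on the shift between the two levels alone, not on how accurate either level is. Applied to this step, the rule turns -28.2 kcal/mol into -20.5 kcal/mol (plus 7.7 kcal/mol); the value computed at B3LYP-D3(BJ)/def2-TZVP is -17.6 kcal/mol; 2.9 kcal/mol apart, outside the margin. For steps of this kind the more reliable ωB97M-V/def2-TZVP puts the reaction energy about 11 kcal/mol lower than B3LYP-D3(BJ)/def2-TZVP does, which would make it about -29 kcal/mol for this step.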